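`COC(=O)C[NH2+:5][BH3-:7].C[C:3](C(F)(F)F)=[O:4]`

The bonds to be made are H5-O4 and H7-C3, and the bonds to be broken are H5-N5 and B7-H7, in the reaction `COC(=O)C[NH2+:5][BH3-:7].C[C:3](C(F)(F)F)=[O:4]>>COC(=O)C[NH:5][BH2:7].C[C@@H:3](C(F)(F)F)[OH:4]`. The step drawn here, read from left to right, is a transfer of two hydrogens from an amine borane to a carbonyl group. The amine borane `[BH3-:7][NH2+:5]CC(=O)OC` carries its nitrogen, N5, on a methylene group, and that methylene group stands on a methyl ester group. As drawn, N5 bears a formal positive charge and B7 a formal negative charge. N5 has four substituents: the methylene carbon, B7, H5 and a second hydrogen. B7 also has four: N5, H7 and two further hydrogens. The ketone `C[C:3](=[O:4])C(F)(F)F` has its carbonyl carbon, C3, between a methyl group and a trifluoromethyl group, and its carbonyl oxygen, O4, bears no other atom. Both hydrogens cross from the amine borane to the ketone: H5 from N5 to O4, and H7 from B7 to C3. C3-O4 drops to a single bond. B7 and N5 stay bonded to each other, with a single bond drawn on both sides of the reaction. Only H5 and H7 pass between the two molecules, and the methyl ester group and the trifluoromethyl group appear unchanged on the two sides. The product `[BH2:7][NH:5]CC(=O)OC` is drawn without formal charges; N5 now bears one hydrogen and B7 two. In the alcohol `C[C@H:3]([OH:4])C(F)(F)F`, drawn as one enantiomer, C3 now bears the former H7 and O4 bears the former H5.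
Geometries from B3LYP-D3(BJ)/def2-SVP; on them electronic energies in the gas phase, barriers from the complex of the two partners. Counted from the separated molecules this step's barrier at B3LYP-D3(BJ)/def2-SVP is negative, -4.6 kcal/mol: the two first bind to a complex 12.1 kcal/mol below them, and the saddle point still lies below where they started; so the barriers here count from that complex. Keep basis-set superposition in mind: with a double-zeta basis, partners that sit close use each other's basis functions, so the complex and the saddle point both come out a few kcal/mol too low relative to the separated molecules. +1.0 kcal/mol: by so much this step's barrier moves from B3LYP-D3(BJ)/def2-SVP, 7.5 kcal/mol, to B3LYP-D3(BJ)/def2-TZVP, 8.5 kcal/mol. In its class, 155 steps computed alike, the same change comes to +1.4 kcal/mol in the median and to between +0.7 kcal/mol and +1.9 kcal/mol in eight of ten: this step lies inside that span. In eight of ten or more of these steps the class's median, added to the barrier at B3LYP-D3(BJ)/def2-SVP, gave the barrier at B3LYP-D3(BJ)/def2-TZVP to within 0.7 kcal/mol: on a next step of the class computed alike allow for that much. This step's own sum, 8.9 kcal/mol, misses its barrier at B3LYP-D3(BJ)/def2-TZVP by 0.4 kcal/mol: within the allowance; taken as it is, the barrier at B3LYP-D3(BJ)/def2-SVP misses that at B3LYP-D3(BJ)/def2-TZVP by 1.0 kcal/mol; this step is itself among the 155 steps counted.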